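The ring in which the bonds change at the saddle point of `CC(N)(C[CH2:7]C)[CH:4]=[O:8]>>CC1(N)C[CH:7](C)[CH:4]1[OH:8]` consists of four reacting atoms: C7, H7, O8 and C4. In this step a carbon-carbon bond forms, a hydrogen-oxygen bond forms, a carbon-hydrogen bond breaks and a carbon-oxygen double bond becomes a single bond; the steps of its class, steps that start from one molecule, taken from two public data sets and computed anew, all share this pattern of bonds between the same elements. The class takes in which changing bonds share an atom and leaves out all else in a structure; in size the members go up to 10 non-hydrogen atoms.

The reactant is an open-chain aldehyde built on one carbon without hydrogen, the amino carbon. That carbon bears the amino group, a methyl group, the aldehyde carbon C4 and a propyl chain. C4 carries one hydrogen and the double bond to O8. C7 is the middle carbon of the propyl chain: a methylene carbon with H7 and one further hydrogen, joined to the terminal methyl group on one side and on the other to the methylene carbon next to the amino carbon. Along the skeleton, that methylene carbon and the amino carbon stand between C7 and C4. In the same step C7-H7 breaks, O8-H7 forms, C7-C4 forms and C4-O8 drops to a single bond. The product is a cyclobutanol, with a carbocycle of four carbons. The new bond C7-C4 closes it; C4 now bears the hydroxyl group and one hydrogen, and C7 bears the former terminal methyl group and one hydrogen.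

In this class one molecule passes through the saddle point; level, geometries and harmonic frequencies: B3LYP-D3(BJ)/def2-SVP, gas phase; both barriers count from the minimum at the reactant end of the path. Vibrations keep half a quantum each even at absolute zero: the zero-point energy; its change on the way to the saddle point goes into the barrier. The electronic barrier of this step, 83.6 kcal/mol, becomes 80.3 kcal/mol with zero-point energy: the correction amounts to -3.3 kcal/mol. -3.5 kcal/mol is the median correction over 96 of the class's steps, and -4.5 kcal/mol to -2.6 kcal/mol holds four in five of them; the step told here lies inside that range. Taking 3.5 kcal/mol off the electronic barrier of each of these steps gave the one with zero-point energy to within 1.0 kcal/mol in at least four cases in five: the margin to keep. Here: 80.1 kcal/mol with the median correction, 80.3 kcal/mol by the calculation: 0.2 kcal/mol apart, inside the margin.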